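What has to happen to the bonds in `O=[S:1]1(=O)[CH2:4][C:2](Cl)=[CH:3][C@H:9]1c1ccccc1>>O=[S:1]=O.Cl[C:2](=[CH2:4])/[CH:3]=[CH:9]/c1ccccc1`, and what barrier does that step have?

Start with the bonds that have to be broken: C4-S1 and C9-S1, the two bonds that tie the sulfur atom S1 into its ring. As drawn, from left to right, this step is a cheletropic loss of sulfur dioxide from a 3-sulfolene to a diene.

Now go through the reactant, `O=[S:1]1(=O)[CH2:4][C:2](Cl)=[CH:3][C@H:9]1c1ccccc1`, atom by atom. It is a five-membered ring, and going round it you meet S1, C4, C2, C3 and C9. S1 carries two oxygen atoms, each drawn with a double bond, and those two sulfur-oxygen bonds stay as they are in the step. C4 is a methylene carbon between S1 and C2. C2 carries a chlorine atom and is joined by the ring's one carbon-carbon double bond to C3, which bears a hydrogen. C9 is a stereocentre: it bears a hydrogen and a phenyl group, and it closes the ring back to S1. The two carbons that part from the sulfur, C4 and C9, are therefore the two ring carbons flanking S1, and the phenyl group stands on one of them.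

No bond forms between atoms that were apart; the change among the carbons is one of bond order. C4-C2 rises to a double bond, C3-C9 rises to a double bond, and C2-C3 drops to a single bond. What leaves is sulfur dioxide, `O=[S:1]=O`, with S1 still bearing both oxygen atoms. What remains is the open chain `[CH2:4]=[C:2](Cl)/[CH:3]=[CH:9]/c1ccccc1`: C4 is now a methylene end, and C9 bears one hydrogen and the phenyl group, trans to C2 across C3-C9.

Geometries from B3LYP-D3(BJ)/def2-SVP; on them electronic energies in the gas phase, barriers from the reactant at its lowest located minimum. This step's barrier is 15.5 kcal/mol at B3LYP-D3(BJ)/def2-SVP and 19.1 kcal/mol at B3LYP-D3(BJ)/def2-TZVP: it moves by +3.6 kcal/mol. For that change the class's median is +5.2 kcal/mol over 477 steps computed alike; eight of ten lie between +3.7 kcal/mol and +6.3 kcal/mol; this step lies under the lower end of that span. The barrier at B3LYP-D3(BJ)/def2-SVP with the class's median added came within 1.5 kcal/mol of the barrier at B3LYP-D3(BJ)/def2-TZVP in eight of ten or more of these steps: allow for as much on a next step of the class. On this step itself 15.5 kcal/mol with the median added gives 20.7 kcal/mol, 1.6 kcal/mol from the 19.1 kcal/mol at B3LYP-D3(BJ)/def2-TZVP: outside that allowance. With the geometries unchanged, a better level, ωB97M-V/def2-TZVP, gives this step a barrier of 29.2 kcal/mol.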